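The forecaster reasoned that the electronic match between the two molecules would be poor. The step as drawn is `[CH2:8]=[CH:6][CH:9]=[CH2:3].C/[N:5]=[CH:7]/C1CC1>>C[N:5]1[CH2:3][CH:9]=[CH:6][CH2:8][C@@H:7]1C1CC1`. As drawn, from left to right, this step is a hetero-Diels-Alder reaction of a diene with a heterodienophile. Partner A is `[CH2:8]=[CH:6][CH:9]=[CH2:3]`, which bears C3, C6, C8 and C9, and partner B is `C/[N:5]=[CH:7]/C1CC1`, which bears N5 and C7. A methyl group stands on N5 and a cyclopropyl group on C7, while C8 and C3 are the two ends of the diene chain. Two bonds form, C8-C7 and C3-N5, and these close a six-membered ring in the drawn product. In that ring C7-N5 drops to a single bond, C8-C6 and C9-C3 drop to single bonds, and C6-C9 rises to a double bond.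

The forecaster reasoned that neither the methyl on N5 nor the cyclopropyl on C7 could lower the accepting orbital of the imine. The unsubstituted diene was thought to offer no help. The forecaster argued that bringing two separated molecules together would also cost a large entropic penalty. Both costs should weigh on the free-energy barrier. The forecaster pictured C7 as the electrophilic end of the imine. It reasoned that the diene terminus C8 would reach C7 first and that C8-C7 would be the shorter forming bond. C3-N5 should lag, since the nitrogen lone pair and the methyl group would leave that end less ready to accept the diene terminus. The forecaster judged that both forming bonds would be stretched and that C6-C9 would be only partly shortened. It concluded that the transition state would be central.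

The optimised saddle point has a single imaginary frequency of 463i cm-1, and the path runs in one stage. What the step costs in energy is the question that the structures leave open. The setting, unless another is named: free energy (harmonic, 1 atm), ωB97M-V/def2-TZVP//B3LYP-D3(BJ)/def2-SVP, the gas phase, with a barrier measured from the separated molecules. The electronic account of reaching the saddle point has three terms, one for the distortion of each partner and one for their interaction. The 21.6 kcal/mol of electronic energy to distort partner A, the 5.5 kcal/mol of electronic energy to distort partner B and the electronic interaction energy of -8.0 kcal/mol between them add up to the barrier of 19.1 kcal/mol in electronic energy above the separated molecules at B3LYP-D3(BJ)/def2-SVP in the gas phase. The frontier orbitals offer a further view of the two partners at rest. The orbital energies place the HOMO of partner A at -6.5 eV at B3LYP-D3(BJ)/def2-SVP and the LUMO of partner A at -1.0 eV at B3LYP-D3(BJ)/def2-SVP. They also place the HOMO of partner B at -6.7 eV at B3LYP-D3(BJ)/def2-SVP and the LUMO of partner B at 0.1 eV at B3LYP-D3(BJ)/def2-SVP. Between the two partners, the gap from the HOMO of partner B to the LUMO of partner A at B3LYP-D3(BJ)/def2-SVP, 5.7 eV, is smaller than the gap from the HOMO of partner A to the LUMO of partner B at B3LYP-D3(BJ)/def2-SVP, 6.6 eV. Passing to free energy, the calculation gives a 40.0 kcal/mol barrier above the separated molecules, in free energy (harmonic, 1 atm) at ωB97M-V/def2-TZVP//B3LYP-D3(BJ)/def2-SVP in the gas phase. The blind forecast of 37.0 kcal/mol for the barrier in free energy (harmonic, 1 atm) above the separated molecules at ωB97M-V/def2-TZVP//B3LYP-D3(BJ)/def2-SVP in the gas phase proved 3.0 kcal/mol too low. Between the two ends of the step the calculation has a -13.4 kcal/mol reaction energy between the separate, relaxed molecules of the two sides, in free energy (harmonic, 1 atm) at ωB97M-V/def2-TZVP//B3LYP-D3(BJ)/def2-SVP in the gas phase.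

Geometry is the next question. The optimised structure has a C8-C7 distance of 2.65 Å at the transition state, set against a C8-C7 distance of 1.54 Å at the product end of the path. The blind forecast of 2.15 Å for C8-C7 at the transition state proved 0.50 Å too short. The same structure has a C3-N5 distance of 1.82 Å, set against a C3-N5 distance of 1.46 Å at the product end of the path. The blind forecast of 2.35 Å for C3-N5 at the transition state proved 0.53 Å too long.

Distances alone leave open how far each bond has changed in character. By bond order is meant the Wiberg bond order in the IAO basis, at B3LYP-D3(BJ)/def2-SVP. The two forming bonds stand at a bond order of 0.21 for C8-C7 at the transition state and a bond order of 0.56 for C3-N5. Among the bonds of the diene chain, the transition state has a bond order of 1.35 for C6-C9, a bond order of 1.61 for C8-C6 and a bond order of 1.34 for C9-C3. In partner B the structure has a bond order of 1.56 for C7-N5. C8-C7 has covered 22% of the way to its product bond order, and C3-N5 has covered 55% of the way to its product bond order. The imaginary mode can be divided between the two forming bonds. Of the stretching of the two forming bonds in the imaginary mode, C3-N5 makes up 86%. How far along the path does the saddle point stand? On average the two forming bonds stand at 39% of their change in bond order at the transition state. The blind forecast that the transition state would be central does not hold: the saddle point is early.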